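Start at the reactant end of the path, with two separate molecules and no bond yet between them. One is the diazo compound `[N-]=[N+]=Cc1ccc(Cl)cc1`, the other the alkyne `C#Cc1ccncc1`. The reaction as drawn, with labels on the atoms that matter, is `Clc1ccc([CH:3]=[N+:4]=[N-:6])cc1.c1cc([C:2]#[CH:7])ccn1>>Clc1ccc([C@@H:3]2[N:4]=[N:6][C:2](c3ccncc3)=[CH:7]2)cc1`.

As drawn, from left to right, this step is a 1,3-dipolar cycloaddition of a diazo compound to an alkyne.

Read the partners as a chemist reads a drawing. In the diazo compound, C3 carries one hydrogen and a benzene ring with a chlorine opposite the point of attachment. C3 is double-bonded to N4, and N4 is double-bonded to the end nitrogen N6. The drawing puts a positive charge on N4 and a negative charge on N6. In the alkyne, C2 carries the pyridine ring and C7 is the end carbon, with its hydrogen.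

Two bonds form, C3-C7 and N6-C2. The drawing pairs the atoms in just that way: the carbon with the pyridine ring ends up on nitrogen, and the end carbon of the alkyne ends up on C3. In the drawn product, C3, N4, N6, C2 and C7 make a ring of five atoms. C3-N4 drops to a single bond. The triple bond C7-C2 drops to a double bond. The drawn charges on N4 and N6 are gone.

For the path itself, here the level is B3LYP-D3(BJ)/def2-SVP in the gas phase, energies are told in electronic energy and a barrier is measured from the complex of the two partners, save where something else is named. Likewise, the charges are IAO charges and the bond orders are of Wiberg's kind, in the IAO basis.

Look at the two pairs of atoms that have to join, C3 with C7 and N6 with C2. 26% of the way along the stretch of the path in which the bonds change, the electronic energy at B3LYP-D3(BJ)/def2-SVP in the gas phase lies 17.0 kcal/mol above the complex of the two partners; C3-C7 measures 2.19 Å (bond order 0.29), N6-C2 measures 2.47 Å (0.17).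

Where does the transition state lie? The transition state comes at 29% of the stretch of the path in which the bonds change.

How high is the pass? In the calculation the climb comes out as a barrier of 17.2 kcal/mol above the complex of the two partners, in electronic energy at B3LYP-D3(BJ)/def2-SVP in the gas phase. Beside it stands a barrier of 18.9 kcal/mol above the complex of the two partners, in electronic energy at ωB97M-V/def2-TZVP//B3LYP-D3(BJ)/def2-SVP in the gas phase.

How much of the change in the forming bonds is done at the top? The two forming bonds have made 26% of their change in bond order at the transition state, on average: by that measure (under 40% early, over 60% late) it is early; where it lies on the way, in per cent of the stretch, is another measure.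

The path runs in one stage.

Do the two new bonds form together, or one after the other? Along the path N6-C2 lags behind C3-C7. In the computed path, C3-C7 reaches half of its change at 38% of the stretch of the path in which the bonds change, and N6-C2 reaches half of its change at 60% of that stretch.

Now turn back to C3-C7 and N6-C2, the two links that close the ring. 74% of the way along the stretch of the path in which the bonds change, the electronic energy at B3LYP-D3(BJ)/def2-SVP in the gas phase lies 12.0 kcal/mol below the complex of the two partners; C3-C7 measures 1.58 Å (bond order 0.93), N6-C2 measures 1.95 Å (0.67).

The path goes on beyond the point at 74% of that stretch: the energy there is still 32.6 kcal/mol above the minimum at the product end of the path. The calculation gives a reaction energy of -44.6 kcal/mol between the minima at the two ends of the path, in electronic energy at B3LYP-D3(BJ)/def2-SVP in the gas phase.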